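Student: How do I follow the reaction of this oxime with this amide, starting from the structures?

Tutor: Begin at the reactant end and write the reaction down as drawn: `C/[CH:4]=[N:7]\O.C[C:6](=O)[NH2:1]>>C[C:6](=O)[N:7](O)[C@@H:4](C)[NH2:1]`. The oxime, `C/[CH:4]=[N:7]\O`, has C4 joined by a double bond to N7; C4 also carries a methyl group and a hydrogen, and N7 carries the hydroxyl group. The amide, `C[C:6](=O)[NH2:1]`, has C6 as its carbonyl carbon, with a methyl group on it and N1 as its amino nitrogen. Compare these with the product, `C[C:6](=O)[N:7](O)[C@@H:4](C)[NH2:1]`. There C6 keeps its methyl group and its carbonyl oxygen, but its nitrogen is now N7. N1 has moved to C4, whose other neighbours are a methyl group, a hydrogen and N7. N7 has kept its hydroxyl group and now holds three single bonds. Both methyl groups stay where they are, one on C4 and one on C6.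

So the list of changes can be read straight from the drawings. N1-C4 forms. C6-N7 forms. C6-N1 breaks. C4-N7 drops to a single bond. These bonds involve four atoms: N1, C4, N7 and C6. In the calculation, the reacting atoms form a ring of four atoms at the transition state.

The drawings leave the energies open, and the calculation has to supply them. What follows is electronic energy at B3LYP-D3(BJ)/def2-SVP in the gas phase wherever nothing else is named, with each barrier counted from the complex of the two partners. Also, by bond order is meant the Wiberg bond order in the IAO basis.

Look at atoms N1, C4, C6 and N7: at 1% of the stretch of the path in which the bonds change the electronic energy at B3LYP-D3(BJ)/def2-SVP in the gas phase is 22.9 kcal/mol above the complex of the two partners, with N1-C4 at 2.62 Å (bond order 0.01), C6-N7 at 2.31 Å (0.06), C6-N1 at 1.39 Å (1.15).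

How high is the climb to the transition state? The climb comes out as a 58.3 kcal/mol barrier in electronic energy above the complex of the two partners at B3LYP-D3(BJ)/def2-SVP in the gas phase. Beside it stands a 56.5 kcal/mol barrier in electronic energy above the complex of the two partners at ωB97M-V/def2-TZVP//B3LYP-D3(BJ)/def2-SVP in the gas phase.

And where on the path does the transition state lie? The transition state lies at 43% of the stretch of the path in which the bonds change. Judged by how far the bond changes have come, the transition state is central, and the path runs in one stage.

Now look at the same three bonds, N1-C4, C6-N7 and C6-N1, once more: at 75% of the stretch of the path in which the bonds change the electronic energy at B3LYP-D3(BJ)/def2-SVP in the gas phase is 32.1 kcal/mol above the complex of the two partners, with N1-C4 at 1.48 Å (bond order 0.97), C6-N7 at 1.50 Å (0.91), C6-N1 at 2.00 Å (0.24). At 75% of that stretch the path is not yet at its end: the energy there lies 26.4 kcal/mol above the minimum at the product end of the path. The calculation gives a reaction energy in electronic energy between the minima at the two ends of the path at B3LYP-D3(BJ)/def2-SVP in the gas phase that comes to 5.7 kcal/mol.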